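Starting structures: `Cn1[cH:3][n:5][c:14]([CH3:1])[cH:6]1` for the first reaction, `C[C:2](=O)[O:12]N[N:13]=[O:9]` for the second reaction.

The first reaction starts from a dimethylimidazole. The ring has five atoms, two nitrogens and three carbons. One nitrogen carries a methyl group and is unlabelled. The other nitrogen is N5, which carries nothing outside the ring and is bonded to C3 and C14. C3 and C6 are the two ring carbons with one hydrogen each. C14 is the ring carbon that carries the other methyl group. That methyl carbon is C1, and H1 is one of its three hydrogens. Counting off the drawing: six hydrogens on the two methyl groups plus two on the ring, eight bonds to hydrogen, every one of them to carbon.

The whole step is `Cn1[cH:3][n:5][c:14]([CH3:1])[cH:6]1>>C[N+]1=[CH:3][NH:5][C:14](=[CH2:1])[CH-:6]1`. H1 leaves the methyl carbon and lands on the ring nitrogen next to C14: C1-H1 breaks and N5-H1 forms. C14-C1 rises to a double bond, and the former methyl group ends as a methylene group outside the ring. Inside the ring C14-C6 drops to a single bond, and C3-N5 drops to a single bond. The product `C[N+]1=[CH:3][NH:5][C:14](=[CH2:1])[CH-:6]1` is drawn with a double bond from C3 to the methyl-bearing nitrogen, a positive formal charge on that nitrogen and a negative formal charge on C6. New at the end: a bond from nitrogen to hydrogen, an exocyclic methylene group and a pair of formal charges. Gone: the aromatic ring as drawn at the start. The ring still counts five atoms.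

The second reaction starts from an open chain. At one end is an acetyl group, a methyl carbon on the carbonyl carbon C2. C2 is bonded to the ester oxygen O12, O12 to a nitrogen that bears one hydrogen, that nitrogen to N13, and N13 is doubly bonded to the terminal oxygen O9. In words: an acetate ester hung on a nitrogen, with a nitroso group on the same nitrogen. Bonds to hydrogen: three on the methyl carbon, one on nitrogen, four.

The step is `C[C:2](=O)[O:12]N[N:13]=[O:9]>>C[C:2](=O)[O:9][n:13]1[nH][o:12]1`. The acetyl group moves from one oxygen to the other: C2-O12 breaks and C2-O9 forms. O12, let go by the carbonyl carbon, bonds to the nitroso nitrogen: O12-N13 forms. N13-O9 drops to a single bond. The reacting atoms C2, O12, N13 and O9 form a ring of four atoms at the transition state. The product `C[C:2](=O)[O:9][n:13]1[nH][o:12]1` holds a ring of three atoms, one oxygen and two nitrogens. The acetoxy group now hangs on N13 through O9. The carbonyl oxygen, the methyl group and the hydrogen on nitrogen are drawn the same on both sides.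

Alike, off the drawings: in each, something moves between two atoms of the same molecule, a nitrogen takes a new bond, and a double bond ends up single somewhere. Where they part: what moves is a lone hydrogen atom in the one and a whole acetyl group in the other. The imidazole keeps its ring of five, while the chain closes a ring of three that was absent at the start. The imidazole has no oxygen, the chain has three. One bond forms and one breaks in the hydrogen shift; two form and one breaks in the acetyl shift. The hydrogen shift ends with formal charges drawn in, the acetyl shift ends with none. On what the changing bonds end at, one or more of the bonds that form or break in the first reaction end at a hydrogen atom, in the second reaction none does; both start from one molecule and end as one.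

All barriers here stand at ωB97M-V/def2-TZVP on geometries from B3LYP-D3(BJ)/def2-SVP in the gas phase; each barrier is counted from the minimum at the reactant end of the path. Temperature 298.15 K; zero-point and thermal terms from a frequency calculation at B3LYP-D3(BJ)/def2-SVP. From electronic energy to free energy, the first reaction's barrier in kcal/mol reads 81.8 (electronic energy), 77.6 (zero-point energy added), 77.5 (enthalpy), 77.9 (free energy, harmonic, 1 atm), 77.9 (free energy, low modes after Grimme, 1 M). From electronic energy to free energy, the second reaction's barrier in kcal/mol reads 78.5 (electronic energy), 76.8 (zero-point energy added), 76.5 (enthalpy), 78.0 (free energy, harmonic, 1 atm), 77.5 (free energy, low modes after Grimme, 1 M). From 1 atm to 1 M neither free-energy barrier moves: in each reaction one species becomes one saddle point. The low modes' treatment after Grimme moves the first reaction's barrier by about 0.0 and the second's by about -0.4 kcal/mol in the last step, apart from the standard state.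

Placed among other hydrogen shifts from carbon to nitrogen, the first reaction's zero-point step, -4.2 kcal/mol, lies between the first and the last tenth of the 624 reactions from one molecule, where a hydrogen goes from carbon to nitrogen: median -3.9, first and last tenth -4.9 and -3.1 kcal/mol. The acetyl shift through its ring of four has its own company: among the 2,894 reactions from one molecule with no hydrogen among the atoms whose bonds form or break, whose changing bonds close a ring of four, the zero-point step has a median of -1.9 and its first and last tenth at -3.3 and -0.8 kcal/mol: the second reaction's, -1.7 kcal/mol, lies between these two tenths. Hydrogen shift and acetyl shift side by side: adding zero-point energy moves the first reaction's barrier by -4.2 and the second reaction's by -1.7 kcal/mol: the first reaction's step is the lower by 2.5 kcal/mol. Eight bonds to hydrogen in the imidazole and four in the chain were counted off the drawings, and in the calculation the first reaction has eight modes above 2,500 cm-1 in the reactant and seven at the saddle point; the second has four and four; in both the first count equals the number of bonds to hydrogen atoms. Splitting each molecule's motions into the bonds to hydrogen and the rest, the calculation finds that the modes above 2,500 cm-1 move the first reaction's barrier by -4.3 and the second's by -0.4 kcal/mol: the first reaction's part is the lower by 3.9 kcal/mol; all other modes together move the first's by +0.1 and the second's by -1.3 kcal/mol. Looking past imidazole and acetate, as in 79 of 100 pairs of this kind, the reaction with a hydrogen among the atoms whose bonds form or break has the lower zero-point step. The modes above 2,500 cm-1 are the stretches of the bonds to hydrogen; in the first reaction the hydrogen whose bond breaks has no such stretch at the saddle point, and that stretch's zero-point energy comes off the barrier. Back to the imidazole and the acetate as whole reactions: the first reaction's barrier is the higher by 3.3 kcal/mol in electronic energy; in free energy (low modes after Grimme, 1 M) no more than 1.0 kcal/mol lies between the two.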